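`CC(C)(c1cccc(F)c1)[C:9]#[CH:6].C[B:8](Cl)[Cl:3]`

Let us look at the two molecules on the board. C9 is the inner alkyne carbon, and it carries a quaternary carbon with two methyl groups and a phenyl ring that has fluorine meta to the point of attachment. C6 is the terminal alkyne carbon, with one hydrogen. B8 carries a methyl group and two chlorines, and Cl3 is one of these. We write the step out: `CC(C)(c1cccc(F)c1)[C:9]#[CH:6].C[B:8](Cl)[Cl:3]>>CC(C)(c1cccc(F)c1)/[C:9](=[CH:6]/[Cl:3])[B:8](C)Cl`. As drawn, from left to right, this step is a haloboration of an alkyne, boron and the halogen adding to one side over four centres. Two bonds form, C9-B8 and C6-Cl3, and one breaks, B8-Cl3.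

Between these two ends lies one saddle point, and we ask how high it stands. Counted from what? In which kind of energy? What follows is electronic energy at ωB97M-V/def2-TZVP on geometries from B3LYP-D3(BJ)/def2-SVP in the gas phase, with each barrier counted from the separated molecules, wherever nothing else is named. The step faces a barrier of 18.9 kcal/mol in electronic energy above the separated molecules at ωB97M-V/def2-TZVP//B3LYP-D3(BJ)/def2-SVP in the gas phase.

Zero-point energy is the next term we write down. With it in place, the calculation has a barrier of 19.9 kcal/mol in electronic energy with zero-point energy above the separated molecules at ωB97M-V/def2-TZVP//B3LYP-D3(BJ)/def2-SVP in the gas phase. The enthalpy of activation is the heat content of the saddle point minus that of the starting molecules, with thermal motion counted in. For our saddle point we write a barrier of 19.3 kcal/mol in enthalpy above the separated molecules at ωB97M-V/def2-TZVP//B3LYP-D3(BJ)/def2-SVP in the gas phase. Free energy comes next, and here we find a barrier of 34.2 kcal/mol in free energy (harmonic, 1 atm) above the separated molecules at ωB97M-V/def2-TZVP//B3LYP-D3(BJ)/def2-SVP in the gas phase. Now we change the treatment of the low modes, and the step has a barrier of 34.7 kcal/mol in free energy (low modes after Grimme, 1 atm) above the separated molecules at ωB97M-V/def2-TZVP//B3LYP-D3(BJ)/def2-SVP in the gas phase. A change of standard state brings two entries, a barrier of 32.3 kcal/mol in free energy (harmonic, 1 M) above the separated molecules at ωB97M-V/def2-TZVP//B3LYP-D3(BJ)/def2-SVP in the gas phase and a barrier of 32.8 kcal/mol in free energy (low modes after Grimme, 1 M) above the separated molecules at ωB97M-V/def2-TZVP//B3LYP-D3(BJ)/def2-SVP in the gas phase.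

All of that counts from the separated molecules. The two partners also form a complex, and that is a starting point of its own. From there we have a barrier of 25.1 kcal/mol in electronic energy above the complex of the two partners at ωB97M-V/def2-TZVP//B3LYP-D3(BJ)/def2-SVP in the gas phase. The same saddle point also carries a barrier of 28.2 kcal/mol in free energy (harmonic, 1 atm) above the complex of the two partners at ωB97M-V/def2-TZVP//B3LYP-D3(BJ)/def2-SVP in the gas phase. How far apart do the two zeros lie? Counted from the complex of the two partners the barrier in electronic energy at B3LYP-D3(BJ)/def2-SVP in the gas phase is 8.3 kcal/mol higher than counted from the separated molecules. One caution: in a basis of this size each partner borrows the other's basis functions once the two are close, which lowers the complex and the transition state by a few kcal/mol against the separated molecules (basis-set superposition).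

Where does the step lead? The step has a reaction energy that comes to -7.5 kcal/mol in electronic energy between the minima at the two ends of the path at ωB97M-V/def2-TZVP//B3LYP-D3(BJ)/def2-SVP in the gas phase. The path also shows a reaction energy that comes to -9.3 kcal/mol in electronic energy between the minima at the two ends of the path at B3LYP-D3(BJ)/def2-SVP in the gas phase.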